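How far along its path does the saddle point of this azide and alkene step lie, and does the step go with the others of its class?

Let us begin at the reactant end of the path, before any bond has started to change, with the reaction as drawn: `C[Si](C)(C)[N:2]=[N+:9]=[N-:3].C1CC1[CH:5]=[CH2:7]>>C[Si](C)(C)[N:2]1[N:9]=[N:3][CH2:7][C@H:5]1C1CC1`. The step drawn here, read from left to right, is a 1,3-dipolar cycloaddition of an azide to an alkene.

Take the left side one molecule at a time. One molecule, `C[Si](C)(C)[N:2]=[N+:9]=[N-:3]`, is trimethylsilyl azide: a chain of three nitrogen atoms, N2, N9 and N3, with N2 bonded to the silicon of a trimethylsilyl group. In the drawing N9 carries a formal positive charge and N3 a formal negative charge, and a double bond joins N2 to N9, as another joins N9 to N3. The other molecule, `[CH2:7]=[CH:5]C1CC1`, is vinylcyclopropane. Its double bond lies between C5 and C7. C5 bears one hydrogen and a cyclopropyl group, and C7 is the methylene end, with two hydrogens.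

Now read across the arrow. Two bonds form, and each joins one end of the azide chain to one end of the alkene: N2-C5 is a new bond, and N3-C7 is a new bond. N2-N9 drops to a single bond, and C5-C7 drops to a single bond. N9-N3 is drawn as a double bond on both sides of the arrow. No atom leaves either molecule.

The product, `C[Si](C)(C)[N:2]1[N:9]=[N:3][CH2:7][C@H:5]1C1CC1`, is a triazoline, whose ring runs from N2 through N9, N3, C7 and C5 and back to N2. Look at what the four atoms that gain new bonds carry. N2 keeps its trimethylsilyl group, and C5 keeps its cyclopropyl group, so the two groups stand on neighbouring ring atoms. N3 bears no group, and C7 bears two hydrogens. C5 is drawn as a stereocentre. The three-membered ring of the cyclopropyl group stands unopened in the product, and none of its bonds changes.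

At the saddle point the reacting atoms, N2, N9, N3, C7 and C5, form a ring of five atoms.

A bond's progress is the share made of its change in Wiberg bond order from end to end of the path; the energies, electronic, in the gas phase, at B3LYP-D3(BJ)/def2-SVP, count from the complex of the two partners. This step's barrier is 20.8 kcal/mol and its reaction energy -16.6 kcal/mol. The saddle point has N2-C5 at 2.15 Å (bond order 0.34) and N3-C7 at 2.07 Å (bond order 0.42). 39%: so far, on the mean, the two forming bonds have come at the saddle point; over 434 steps of the class, computed alike, the median is 35%, and the middle eight tenths run from 26% to 39%: this step lies at the upper edge of that span, within a point of its end. Of these steps the half with a reaction energy of -21.0 kcal/mol or under has its saddle points at a median of 34%, the other half at 37%: in this class the bonds have come less far at the saddle points of the more downhill steps; this step is of the less downhill half. Beside two other classes computed alike, from the most downhill on, each with its median reaction energy and the median of how far the bonds have come at its saddle points: 65 steps of the kind a loss of carbon dioxide from a dioxazolone to an isocyanate (the Lossen type): -46.0 kcal/mol, 45%; this step's own class, 434 steps: -21.0 kcal/mol, 35%; 67 steps of the kind a [1,7]-sigmatropic hydrogen shift: -3.7 kcal/mol, 49%. A next step of this step's class has 9 points to allow for around the class's median: eight of ten or more of its steps keep within that; less far the more downhill that next step is.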